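`COC(=O)[C:8]#[N+:2][N-:5]C.CCS(=O)(=O)[C:6]#[N:7]`

The ring in which the bonds change has five atoms, C8, N2 and N5 from one molecule and C6 and N7 from the other, labelled in the reaction as drawn: `COC(=O)[C:8]#[N+:2][N-:5]C.CCS(=O)(=O)[C:6]#[N:7]>>CCS(=O)(=O)[c:6]1[n:5](C)[n:2][c:8](C(=O)OC)[n:7]1`. The molecule that supplies three of these atoms is a nitrile imine, an open chain of C8, N2 and N5. Its carbon end, C8, carries a methyl ester group through the carbonyl carbon and is drawn with a triple bond to N2, which bears a formal positive charge. N2 is singly bonded to N5, which bears a formal negative charge and a methyl group. The other molecule is ethanesulfonyl cyanide: the sulfur of the ethylsulfonyl group sits on C6, and C6 is joined to N7 by the triple bond of the cyano group. Two bonds form and none breaks. C8-N7 forms between the carbon end of the nitrile imine and the cyano nitrogen, and N5-C6 forms between the negatively charged nitrogen and the cyano carbon. The product is a neutral triazole ring of three nitrogens and two carbons, in which N7 now bears C8 and C6, and N5 now bears C6 beside its methyl group.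

The numbers of 55 reactions of our own computing, each, as drawn, a 1,3-dipolar cycloaddition of a nitrile imine to a nitrile, stand together on a card (a summary in numbers, counted over reactions of one class) of this reaction's class; all of them pair a nitrile imine with a nitrile whose cyano group stands on a saturated carbon or an aromatic ring, a cyanoformate ester, a carbamoyl cyanide, a sulfonyl cyanide, or an N,N-disubstituted cyanamide. At ωB97M-V/def2-TZVP//B3LYP-D3(BJ)/def2-SVP in the gas phase, all energies are electronic; a barrier counts from the separated molecules. The card's barriers have a median of 5.7 kcal/mol; eight of ten lie between 2.1 kcal/mol and 8.5 kcal/mol. The card checks itself: one member is left out and estimated by the median of the rest, and so each in turn; the mean miss is 2.3 kcal/mol, and 47% of the members are met within two kcal/mol. Made without this reaction, the estimate is 5.8 kcal/mol. Computed, this reaction's barrier comes to 2.1 kcal/mol. Held against the range that eight in ten of the card's barriers fill, this barrier lies at its lower edge, within 0.1 kcal/mol of that end. The estimate came out 3.7 kcal/mol too high, a miss larger than the card's mean error of 2.3 kcal/mol. At the saddle point, C8-N7: between 1.96 Å and 2.38 Å in eight of ten of the card's reactions, 2.11 Å by the card's estimate, 2.39 Å in the calculation; N5-C6: between 2.14 Å and 2.70 Å in eight of ten of the card's reactions, 2.34 Å by the card's estimate, 2.14 Å in the calculation. Which of the two forming bonds is the longer, the estimate has wrong: it says N5-C6, the calculation C8-N7.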